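Let's start with you reading the two molecules as drawn. In `C[N+:1](=[CH2:2])[N-:4]C(=O)C(F)(F)F`, the middle atom N1 carries a methyl group and a formal plus charge, and it is double-bonded to C2, a methylene carbon. Beside N1 stands N4, with the formal minus charge, and N4 carries the trifluoroacetyl group, a carbonyl carbon sitting directly on it. In `N#CC[CH:7]=[CH2:8]`, you find the double bond between C7 and C8. C8 is a methylene end; C7 carries one hydrogen and the cyanomethyl group, a methylene carbon with the cyano group on it.

Now put the two side by side and read the whole step: `C[N+:1](=[CH2:2])[N-:4]C(=O)C(F)(F)F.N#CC[CH:7]=[CH2:8]>>C[N:1]1[CH2:2][CH2:8][C@@H:7](CC#N)[N:4]1C(=O)C(F)(F)F`.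

The step drawn here, read from left to right, is a 1,3-dipolar cycloaddition of an azomethine imine to an alkene.

You can work out the bond changes from the drawing alone. Two bonds form, C2-C8 and N4-C7. C2-N1 drops to a single bond, and C8-C7 drops to a single bond as well. Trace the new ring and you pass through N1, C2, C8, C7 and N4. The ring of the drawn product has five members, and the drawn product carries no formal charges. N1 keeps its methyl group, N4 its trifluoroacetyl group and C7 its cyanomethyl group. The transition state treated here has the exo shape, with cyanomethyl as the reference group on the alkene.

You need two conventions for everything that comes next. Throughout, the level is B3LYP-D3(BJ)/def2-SVP in the gas phase, the energies are given in electronic energy and a barrier is counted from the complex of the two partners, unless something else is named. For the bonds, bond orders are Wiberg bond orders in the IAO basis and charges are IAO charges. The path has a single stage.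

Now you walk the path, with your eyes on C2, C8, N4 and C7. Where does the transition state lie? The transition state comes at 44% of the stretch of the path in which the bonds change. Judged by how far the bond changes have come at the transition state, 34% on average (under 40% early, over 60% late), the transition state is early; the per cent of the stretch says where it lies on the way, which is another measure.

How high does the energy stand there? The calculation gives a 9.7 kcal/mol barrier above the complex of the two partners, in electronic energy at B3LYP-D3(BJ)/def2-SVP in the gas phase. Beside it stands a 14.8 kcal/mol barrier above the complex of the two partners, in electronic energy at ωB97M-V/def2-TZVP//B3LYP-D3(BJ)/def2-SVP in the gas phase.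

How long are C2-C8 and N4-C7 at that saddle point? At 44% of the stretch of the path in which the bonds change, the electronic energy at B3LYP-D3(BJ)/def2-SVP in the gas phase is 9.7 kcal/mol above the complex of the two partners, with C2-C8 at 2.12 Å (bond order 0.41), N4-C7 at 2.34 Å (0.25).

Where do C2-C8 and N4-C7 stand at the close of the stretch? At 100% of that stretch the energy is -23.3 kcal/mol, with C2-C8 at 1.55 Å (bond order 0.98), N4-C7 at 1.65 Å (0.87).

From the point at 100% of that stretch the energy has 8.9 kcal/mol yet to fall to the minimum at the product end of the path. The step has a reaction energy of -32.2 kcal/mol between the minima at the two ends of the path, in electronic energy at B3LYP-D3(BJ)/def2-SVP in the gas phase.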